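I start with what sits on the reacting atoms in `F[C:8](=[CH2:6])[CH:5]=[O:9].C/[CH:1]=[CH:3]\c1cc(F)cc(F)c1>>C[C@H:1]1[O:9][CH:5]=[C:8](F)[CH2:6][C@H:3]1c1cc(F)cc(F)c1`. Fluorine sits on C8, which stands between the methylene end C6 and the aldehyde carbon C5. C5 carries O9. On the other molecule, a methyl group sits on C1 and a phenyl ring with two fluorines sits on C3. As drawn, from left to right, this step is a hetero-Diels-Alder reaction of a heterodiene with an alkene. C6-C3 forms. O9-C1 forms. C8-C5 rises to a double bond, and C3-C1, C6-C8 and C5-O9 drop to single bonds. The transition state is endo, and its reacting atoms form a ring of six atoms.

Now I ask what the step costs. How high does the saddle point stand? How many different numbers can honestly be called its barrier? Which way does the value move when I change the kind of energy? I settle the ground rules before I touch a value: unless the sentence names something else, read every energy as electronic energy at ωB97M-V/def2-TZVP on geometries from B3LYP-D3(BJ)/def2-SVP in the gas phase and every barrier as measured from the separated molecules. On that footing the calculation assigns the saddle point a barrier that comes to 26.0 kcal/mol in electronic energy above the separated molecules at ωB97M-V/def2-TZVP//B3LYP-D3(BJ)/def2-SVP in the gas phase. That is my starting line.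

I take the first correction. Going from electronic energy to electronic energy with zero-point energy at B3LYP-D3(BJ)/def2-SVP in the gas phase raises the barrier, counted from the separated molecules, by 1.5 kcal/mol. The saddle point then has a barrier that comes to 27.5 kcal/mol in electronic energy with zero-point energy above the separated molecules at ωB97M-V/def2-TZVP//B3LYP-D3(BJ)/def2-SVP in the gas phase.

The enthalpy of activation is the difference in enthalpy between the saddle point and the separated molecules, with zero-point and thermal energy included. Here the step shows a barrier that comes to 26.9 kcal/mol in enthalpy above the separated molecules at ωB97M-V/def2-TZVP//B3LYP-D3(BJ)/def2-SVP in the gas phase. Going from electronic energy to enthalpy at B3LYP-D3(BJ)/def2-SVP in the gas phase moves the barrier, counted from the separated molecules, by 0.9 kcal/mol: the two values count as about the same.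

Now I go to free energy, with each mode taken as harmonic. The step carries a barrier that comes to 40.7 kcal/mol in free energy (harmonic, 1 atm) above the separated molecules at ωB97M-V/def2-TZVP//B3LYP-D3(BJ)/def2-SVP in the gas phase. Going from electronic energy to free energy (harmonic, 1 atm) at B3LYP-D3(BJ)/def2-SVP in the gas phase raises the barrier, counted from the separated molecules, by 14.7 kcal/mol.

I change the treatment of the low modes and keep the standard state. Now the saddle point has a barrier that comes to 41.6 kcal/mol in free energy (low modes after Grimme, 1 atm) above the separated molecules at ωB97M-V/def2-TZVP//B3LYP-D3(BJ)/def2-SVP in the gas phase.

Then I change the standard state. With harmonic modes, I write down a barrier that comes to 38.8 kcal/mol in free energy (harmonic, 1 M) above the separated molecules at ωB97M-V/def2-TZVP//B3LYP-D3(BJ)/def2-SVP in the gas phase. With the low modes treated the other way, I write down a barrier that comes to 39.7 kcal/mol in free energy (low modes after Grimme, 1 M) above the separated molecules at ωB97M-V/def2-TZVP//B3LYP-D3(BJ)/def2-SVP in the gas phase.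

Where does the step lead? The step has a reaction energy that comes to -22.1 kcal/mol in electronic energy between the minima at the two ends of the path at B3LYP-D3(BJ)/def2-SVP in the gas phase. The path shows a reaction energy that comes to -26.2 kcal/mol in electronic energy between the minima at the two ends of the path at ωB97M-V/def2-TZVP//B3LYP-D3(BJ)/def2-SVP in the gas phase.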